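Start with what sits on the reacting atoms of each partner. The nitrile ylide `[CH:7]#[N+:4][CH2-:3]` has one hydrogen on C7 and two hydrogens on C3, with N4 between those carbons; N4 carries the formal plus charge and C3 the formal minus charge. The alkyne `Brc1ccc(C[C:9]#[CH:2])cc1` is terminal: C2 carries one hydrogen, and C9 carries a methylene group that links it to a benzene ring with bromine para to that link. The product is `Brc1ccc(C[C:9]2=[CH:2][CH2:3][N:4]=[CH:7]2)cc1`. The step drawn here, read from left to right, is a 1,3-dipolar cycloaddition of a nitrile ylide to an alkyne.

Two new carbon-carbon bonds stand on the product side. C7-C9 forms between the ylide's one-hydrogen carbon and the alkyne carbon that bears the methylene link, and C3-C2 forms between the ylide's methylene end and the terminal alkyne carbon. No bond breaks as drawn. C9, C2, C3, N4 and C7 make up a five-membered ring of four carbons and one nitrogen. C9-C2, a triple bond in the alkyne, is a double bond in the ring, and the ylide's carbon-nitrogen triple bond is a carbon-nitrogen double bond there. C9 is the ring atom that bears the methylene link to the brominated benzene ring. The product carries no formal charges.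

The two levels differ in how the energy is computed, not in the structures: the geometries are those of B3LYP-D3(BJ)/def2-SVP; the energies are electronic, in the gas phase; reaction energies are differences between the separate, relaxed molecules of the two sides. This step's reaction energy reads -92.9 kcal/mol at B3LYP-D3(BJ)/def2-SVP and -95.7 kcal/mol at ωB97M-V/def2-TZVP; that is a shift of -2.8 kcal/mol. Among the 296 steps counted for this class, the same change of level shifts the reaction energy by -2.9 kcal/mol in the median, by -4.5 kcal/mol to -2.2 kcal/mol in eight of ten; this step is among those counted and lies inside that span. With a further step of this class in hand, the reaction energy at ωB97M-V/def2-TZVP is estimated as the one at B3LYP-D3(BJ)/def2-SVP less 2.9 kcal/mol, allowing 1.6 kcal/mol, that span's farthest reach from its median; the margin tells how well the one level can stand in for the other in this class, not how accurate either is. This step by the rule: -92.9 kcal/mol less 2.9 kcal/mol comes to -95.8 kcal/mol, against -95.7 kcal/mol at ωB97M-V/def2-TZVP; the two values lie 0.1 kcal/mol apart, inside the margin.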